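`Fc1cc(F)cc(-[c:3]2[n:9][n:2][n:7](-c3ccccc3)[n:8]2)c1`

The ring carbon C3 carries a phenyl ring with fluorine atoms at both meta positions, and the ring nitrogen N7 carries an unsubstituted phenyl ring. The reaction as drawn is `Fc1cc(F)cc(-[c:3]2[n:9][n:2][n:7](-c3ccccc3)[n:8]2)c1>>Fc1cc(F)cc([C:3]#[N+:8][N-:7]c2ccccc2)c1.[N:9]#[N:2]`. As drawn, from left to right, this step is a loss of dinitrogen from a 2-substituted tetrazole to a nitrile imine. On the left stands one molecule, `Fc1cc(F)cc(-[c:3]2[n:9][n:2][n:7](-c3ccccc3)[n:8]2)c1`, whose five-membered ring is made up of one carbon atom and four nitrogen atoms. Every atom of this molecule is drawn with no formal charge. On the right stand two molecules. The first, `Fc1cc(F)cc([C:3]#[N+:8][N-:7]c2ccccc2)c1`, is an open chain in which C3, N8 and N7 follow one another. The second, `[N:9]#[N:2]`, is dinitrogen, built from the ring atoms N9 and N2. Two ring bonds break: C3-N9 and N7-N2. Between them lies N2-N9, a ring bond on the left and the triple bond of dinitrogen on the right. C3-N8 is likewise a ring bond on the left, and on the right it is drawn as a triple bond. The drawing has no bond between two atoms that were unconnected in the ring. Formal charges appear in the open chain alone: N8 is drawn with a positive charge and N7 with a negative charge. The negative charge thus stands on the atom that bears the unsubstituted phenyl ring, at the site where N7-N2 breaks. The fluorinated ring stands on C3, at the site where C3-N9 breaks. Both reaction energies are differences between the separate, relaxed molecules of the two sides, product side less reactant side; everything here is at B3LYP-D3(BJ)/def2-SVP in the gas phase, the geometries and harmonic frequencies too; in this class one molecule becomes two. The electronic reaction energy of this step, 22.5 kcal/mol, becomes 17.3 kcal/mol with zero-point energy: the correction amounts to -5.2 kcal/mol. Zero-point energy is what vibrations hold even at absolute zero; one molecule ends as two, so some vibrations have turned into free motion, and the product side holds less zero-point energy. Over all 8,144 computed steps in which one molecule becomes two, whatever their class, none larger than 24 non-hydrogen atoms, the middle one of the corrections is -3.8 kcal/mol; four in five stay between -5.0 kcal/mol and -2.4 kcal/mol; without a class to go by, the estimate is the electronic reaction energy less 3.8 kcal/mol, give or take 1.4 kcal/mol. The 274 steps counted for this class have their median correction at -5.2 kcal/mol, and four in five of the corrections lie between -5.4 kcal/mol and -4.8 kcal/mol; this step's own correction lies inside that range. Knowing the class sharpens the estimate: take 5.2 kcal/mol off the electronic reaction energy of a further step to reach the one with zero-point energy, margin 0.4 kcal/mol (how far that range reaches from its median); the two margins come from how far the corrections scatter; the error of the level itself is in neither. For this step the count of molecules alone leads to 18.7 kcal/mol, the calculation to 17.3 kcal/mol: a gap of 1.4 kcal/mol, inside the count's margin of 1.4 kcal/mol. The class's rule on this step: 22.5 kcal/mol less 5.2 kcal/mol gives 17.3 kcal/mol, which is the computed value to the tenth; of the two the class's rule lands nearer.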